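`C[N+:9]([CH-:6][C:8](C1CC1)=[CH2:4])=[CH2:3]`

The bonds to settle are C3-C4, C6-C8, N9-C3 and C8-C4, and they all belong to this reaction: `C[N+:9]([CH-:6][C:8](C1CC1)=[CH2:4])=[CH2:3]>>C[N:9]1[CH:6]=[C:8](C2CC2)[CH2:4][CH2:3]1`. As drawn, from left to right, this step is a 1,5-electrocyclisation of a C-vinyl azomethine ylide.

Take the left side first. The reactant is an open chain with formal charges on two neighbouring atoms: plus on N9, minus on C6. N9 carries three carbons: a methyl group, the methylene carbon C3 through a double bond, and C6 through a single bond. C6 carries one hydrogen and is bonded to N9 and C8. C8 carries a cyclopropyl group and is double-bonded to the other methylene carbon, C4. Reading along the chain gives C3, N9, C6, C8, C4, with a methylene group at each end.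

The right side is a neutral molecule with a five-membered ring. Going round that ring, the atoms are N9, C6, C8, C4 and C3, and then N9 again.

The bookkeeping between the two sides is short. The two methylene ends meet. C3-C4 forms, and this new bond closes the ring. No bond has to be broken outright, and the other three bonds on the opening list change order. N9-C3 drops to a single bond. C8-C4 drops to a single bond. C6-C8 rises to a double bond. The formal charges are gone on the right: N9 has three single bonds, to the methyl group, C3 and C6, and C6 keeps its hydrogen and has its double bond to C8. C3 and C4 stand side by side in the ring as two methylene groups.

Now the groups at the reacting atoms. C3 and C4 bear hydrogens and nothing else at their open ends. C6 bears its one hydrogen. The cyclopropyl group sits on C8, the chain carbon next to C4, and stays attached there on both sides of the reaction, its own ring drawn the same in reactant and product. The methyl group sits on N9, the atom next to C3, and it also stays in place on both sides.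

Energies are electronic, at B3LYP-D3(BJ)/def2-SVP in the gas phase, counted from the minimum at the reactant end of the path; how far a bond has come means the share made of its change in Wiberg bond order between the path's two ends. The step has a barrier of 9.7 kcal/mol and a reaction energy of -40.0 kcal/mol. At the saddle point C3-C4 measures 2.48 Å (bond order 0.43). There the forming bond has come 31% of its way; in its class, 95 steps computed alike, the median is 31% and eight of ten lie between 30% and 33%: this step lies at that median. These steps split at their median reaction energy, -40.9 kcal/mol: the more downhill half has its saddle points at a median of 31%, the other half at 32%: within a point of each other: in this class the two halves do not part; this step is of the less downhill half. Its class beside two others computed alike, in the order of their median reaction energies; each gives that median and the median of how far the bonds have come at the saddle points: this step's class, 95 steps: -40.9 kcal/mol, 31%; a 1,3-dipolar cycloaddition of a nitrile sulfide to an alkene, 701 steps: -34.9 kcal/mol, 27%; an azide-tetrazole ring closure, 385 steps: +0.9 kcal/mol, 36%. A next step of this step's class has 2 points to allow for around the class's median: eight of ten or more of its steps keep within that. At the more reliable ωB97M-V/def2-TZVP the median reaction energy for the 1,3-dipolar cycloaddition of a nitrile sulfide to an alkene would be about -45 kcal/mol in place of -34.9 kcal/mol. At ωB97M-V/def2-TZVP the median reaction energy for the azide-tetrazole ring closure would be about -5 kcal/mol in place of +0.9 kcal/mol, so over half of the steps counted for it are downhill, not uphill.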